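`C[N+:4]([B-:7](F)(F)[CH2:5][C:1](c1cccc(C#N)c1)=[CH2:3])=[CH2:9]`

What does swapping the 3-cyanophenyl group on C1 for a 4-chlorophenyl group do to this reaction?

Let us begin with what stays the same in both reactions. Everything apart from the aryl group on C1 is shared, and the reaction as drawn for the 3-cyanophenyl member is `C[N+:4]([B-:7](F)(F)[CH2:5][C:1](c1cccc(C#N)c1)=[CH2:3])=[CH2:9]>>C[N:4]([B:7](F)F)[CH2:9][CH2:3][C:1](c1cccc(C#N)c1)=[CH2:5]`. Read along the chain of atoms. C9 is a methylene end, double-bonded to the positively charged N4, which also carries a methyl group. N4 is bonded to the negatively charged B7, and B7 holds two fluorines and C5. C5 is a methylene joined to C1, and C1 is double-bonded to the methylene end C3. The two ends of that chain, C3 and C9, are the atoms that meet. In this one step C3-C9 forms and C5-B7 breaks. C1-C5 rises to a double bond, while C3-C1 and N4-C9 each drop to a single bond. The product is `C=C(CCN(C)B(F)F)c1cccc(C#N)c1`, and it carries no formal charges.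

Now the one change. The partner reactant is `[CH2:3]=[C:1]([CH2:5][B-:7](F)(F)[N+:4](=[CH2:9])C)c1ccc(Cl)cc1`, with the 4-chlorophenyl group in place of the 3-cyanophenyl group. The group sits on C1. As drawn, C1 keeps its three neighbours, and it stands directly beside C3, which gains a bond, and C5, which loses one.

Two questions are open. How high is the barrier in each member? And how far have C3-C9 and C5-B7 come at each transition state, with the group standing beside a carbon of each bond?

For the energies, energies are given in electronic energy at ωB97M-V/def2-TZVP//B3LYP-D3(BJ)/def2-SVP in the gas phase and a barrier is counted from the reactant at its lowest located minimum, unless something else is named. Going from the 3-cyanophenyl member to the 4-chlorophenyl member lowers the barrier in electronic energy above the reactant at its lowest located minimum at ωB97M-V/def2-TZVP//B3LYP-D3(BJ)/def2-SVP in the gas phase by 1.5 kcal/mol, from 18.0 kcal/mol to 16.5 kcal/mol.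

Now look at each transition state. In the 3-cyanophenyl member the reacting atoms form a ring of six atoms, a boat. In the 4-chlorophenyl member they form a ring of six atoms, a boat as well. How far has C3-C9 come in each, how far has C5-B7 come, and what charge sits on C3, C5, B7 and C9? Here, the charges are IAO charges and the bond orders are of Wiberg's kind, in the IAO basis, at B3LYP-D3(BJ)/def2-SVP. The two members are about the same in the mean share of their change in bond order that the two forming and breaking bonds have made, the charge on C3, the charge on C5, the charge on B7, the charge on C9 and the synchronicity, all at the transition state. And where on the path does the saddle point stand? The transition state is central in both members.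

Where does the step end? Each member arrives at its neutral product, with C3-C9 in place. The reaction energy in electronic energy between the reactant and the product, each at its lowest located minimum at ωB97M-V/def2-TZVP//B3LYP-D3(BJ)/def2-SVP in the gas phase for the 3-cyanophenyl member, -23.8 kcal/mol, and that for the 4-chlorophenyl member, -24.3 kcal/mol, are about the same.

Set beside the difference in barriers you met at the start, the barrier in electronic energy above the reactant at its lowest located minimum at B3LYP-D3(BJ)/def2-SVP in the gas phase for the 3-cyanophenyl member, 13.6 kcal/mol, is higher than that for the 4-chlorophenyl member, 11.6 kcal/mol.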